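`FC(F)C[C:1](CC(F)F)=[O+:6][O-:4].[OH2:7]>>FC(F)C[C:1](CC(F)F)([O:6][OH:4])[OH:7]`

`FC(F)C[C:1](CC(F)F)=[O+:6][O-:4].C[OH:7]>>C[O:7][C:1](CC(F)F)(CC(F)F)[O:6][OH:4]`

One class holds both reactions shown: taken from left to right as drawn, either one is an addition of the O-H bond of a single water or alcohol molecule across a carbonyl oxide, computed in the gas phase.

Same in both: the carbonyl oxide on the left-hand side. C1 carries two difluoroethyl groups and is double-bonded to O6, which has the formal positive charge; O6 is singly bonded to O4, which has the formal negative charge. The partner differs. In the hydrogen member it is water, with O7 bonded to H7 and to a second hydrogen; in the methyl member it is methanol, with O7 bonded to H7 and to a methyl carbon. Each right-hand side is one neutral molecule: C1 bears a hydroperoxy group plus a hydroxy group in the hydrogen member, and a hydroperoxy group plus a methoxy group in the methyl member. Bond changes, once for both: C1-O7 and O4-H7 form, and O7-H7 breaks. C1-O6 drops to a single bond, and both formal charges are gone. The one changed group is the one on O7: a hydrogen in the hydrogen member, a methyl group in the methyl member. O7 has bonds that change, so on the left-hand side the group sits directly on a reacting atom. On the right-hand side it is on O7 again, next to C1.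

Right-hand side less left-hand side, taken between the separate, relaxed molecules of the two sides: that is either member's reaction energy; which member has the lower, that is the more negative, reaction energy is said only for differences above 1.0 kcal/mol; what is compared throughout is the reaction energy at B3LYP-D3(BJ)/def2-SVP in the gas phase; the same structures, optimised at B3LYP-D3(BJ)/def2-SVP, are used for both kinds of energy, and the harmonic frequencies come from that level; the conditions behind a free energy are an ideal gas at 1 atm for each molecule, and 298.15 K; two molecules end as one in both reactions: translation and rotation are given up for vibration, a loss of entropy that the free energy counts and the electronic energy does not.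

The hydrogen member has a reaction energy of -50.0 kcal/mol in electronic energy, the methyl member one of -46.4 kcal/mol: a difference of 3.6 kcal/mol, and the hydrogen member lies lower.

In free energy, -34.6 kcal/mol is computed as the reaction energy of the hydrogen member, -30.6 kcal/mol as that of the methyl member; the difference comes to 4.0 kcal/mol, and the lower value belongs to the hydrogen member.

On paper, the methyl member's reaction forwards and the hydrogen member's backwards add up to an exchange, whose energy is the methyl member's reaction energy less the hydrogen member's.

On going from electronic energy to free energy the reaction energy of the hydrogen member shifts by +15.4 kcal/mol, the one of the methyl member by +15.8 kcal/mol; that takes the difference from +3.6 kcal/mol to +4.0 kcal/mol: a change of 0.4 kcal/mol.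

For 132 pairs from 95 reactions of the class, the median sizes are 15.4 kcal/mol for the shift of a reaction energy and 0.7 kcal/mol for the change of a difference; in eight pairs out of ten the change stays at 1.6 kcal/mol or less; 87 pairs can be ranked in electronic energy, and in free energy the ranking is unchanged in 79, reversed in 1 and lost, as too close, in 7; this pair was itself counted.

If a further pair from the class is to be judged, take the difference as it stands in electronic energy and use that value in free energy: eight pairs out of ten stay within 1.6 kcal/mol; in 79 of the 87 ranked pairs the lower member stays the same; for a single reaction energy the median shift is 15.4 kcal/mol, two times the difference's 0.7 kcal/mol or more; what is measured is the change of the kind of energy, not the error of the harmonic treatment.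

Carried over unchanged, this pair's difference would be off by 0.4 kcal/mol, within the 1.6 kcal/mol allowed; the ranking is the same both times: the hydrogen member lies lower in electronic energy and in free energy.

How often such an estimate holds was counted on some computed cases of the class; for further cases it may hold less often.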